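Start with what is drawn. The dipole `[CH:1]#[N+:7][O-:8]` is a chain of three atoms: C1 bears only a hydrogen, N7 sits in the middle with a formal positive charge, and O8 ends the chain with a formal negative charge. The alkene `C[C:4](C)=[CH2:6]` has two unlike ends. C4 bears two methyl groups, and C6 is a plain methylene end.

The two molecules can meet in two orientations, and each gives a ring of five atoms with one nitrogen and one oxygen in it. On the substituted carbon at carbon path the new bonds are C1-C4 and O8-C6, and the product is `C[C:4]1(C)[CH:1]=[N:7][O:8][CH2:6]1`, with the two methyl groups next to the carbon-nitrogen double bond. On the substituted carbon at oxygen path C1-C6 forms and O8-C4 forms, and the product is `C[C:4]1(C)[CH2:6][CH:1]=[N:7][O:8]1`, with the two methyl groups on the carbon next to the ring oxygen. In both products the triple bond C1-N7 has become a double bond, and the alkene double bond has become a single one.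

What would one say from the drawings alone? The forecaster reasoned that the carbon end of the dipole asks for more room at the transition state than the slim oxygen end. It reasoned that the two methyl groups on C4 should therefore turn the dipole so that C1 meets C6 and O8 meets C4. The forecaster argued that the frontier orbitals should point the same way, with the large coefficients expected on C6 of the alkene and on C1 of the dipole. It also thought that some positive character would develop at C4, and that the methyl groups would steady it. The forecaster expected that the substituted carbon at oxygen path would have the lower barrier, and it expected the gap to be greater than for an alkene with a single substituent.

A word on conventions before any energy: the level is ωB97M-V/def2-TZVP//B3LYP-D3(BJ)/def2-SVP in the gas phase and the energies are given in electronic energy, unless something else is named; a barrier is counted from the separated molecules. On which way round, the blind forecast that the substituted carbon at oxygen path would have the lower barrier holds: the barrier in electronic energy above the separated molecules at ωB97M-V/def2-TZVP//B3LYP-D3(BJ)/def2-SVP in the gas phase on the substituted carbon at oxygen path, 14.3 kcal/mol, is lower than that on the substituted carbon at carbon path, 18.6 kcal/mol. As to the size of the difference, the blind forecast of 3.5 kcal/mol for the gap by which the substituted carbon at oxygen path would lie below the other, both barriers taken in electronic energy above the separated molecules at ωB97M-V/def2-TZVP//B3LYP-D3(BJ)/def2-SVP in the gas phase, came out 0.8 kcal/mol too small, which counts as a hit.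

Now each path to its saddle point, where the reacting atoms form a ring of five atoms. The optimised structure of one orientation shows C1-C4 at 2.19 Å and O8-C6 at 2.36 Å at the transition state of the substituted carbon at carbon path. The other orientation has C1-C6 at 2.21 Å and O8-C4 at 2.48 Å at the transition state of the substituted carbon at oxygen path. On the position along the way, the transition state is early in both paths.

From the common zero, the barrier in electronic energy above the separated molecules at ωB97M-V/def2-TZVP//B3LYP-D3(BJ)/def2-SVP in the gas phase of the substituted carbon at carbon path lies 4.3 kcal/mol above that of the substituted carbon at oxygen path. Among the orientations, the substituted carbon at oxygen path is favoured over the substituted carbon at carbon path, of the paths computed.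

What sets the two saddle points apart? For the charges, by bond order is meant the Wiberg bond order in the IAO basis, by charge the IAO charge, at B3LYP-D3(BJ)/def2-SVP. At the carbon end of the dipole, the charge on C1 at the transition state of the substituted carbon at oxygen path, -0.14 e, and that at the transition state of the substituted carbon at carbon path, -0.15 e, are about the same. At the oxygen end, the charge on O8 at the transition state of the substituted carbon at oxygen path, -0.34 e, is more negative than that at the transition state of the substituted carbon at carbon path, -0.30 e. On the alkene side the calculation finds C4 with a charge of 0.02 e at the transition state of the substituted carbon at carbon path and C6 with a charge of -0.26 e. In the rival orientation the same two atoms appear as C4 with a charge of 0.08 e at the transition state of the substituted carbon at oxygen path and C6 with a charge of -0.32 e.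

The products differ as well: the reaction energy in electronic energy between the separate, relaxed molecules of the two sides at ωB97M-V/def2-TZVP//B3LYP-D3(BJ)/def2-SVP in the gas phase on the substituted carbon at oxygen path, -51.3 kcal/mol, is lower than that on the substituted carbon at carbon path, -46.2 kcal/mol.

A last look goes to the level used for the geometries, where the barrier in electronic energy above the separated molecules at B3LYP-D3(BJ)/def2-SVP in the gas phase on the substituted carbon at carbon path, 14.1 kcal/mol, is higher than that on the substituted carbon at oxygen path, 9.6 kcal/mol.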